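A: How far can the median of a class stand in for one of its members? I have a case to try it on: `[H]/N=[C:1](\[NH-:9])[N@+:5](C)(N)[CH:3]=C>>[H]/N=[C:1](\[NH:9][CH:3]=C)[N:5](C)N`.

B: Read me the structures before we talk energies.

A: The reactant is `[H]/N=[C:1](\[NH-:9])[N@+:5](C)(N)[CH:3]=C`. C1 carries three nitrogens: an imine nitrogen, the anionic N9, and the cationic N5. N5 bears a methyl group, an amino group and the vinyl carbon C3. The formal charges cancel within the one molecule.

B: And the product?

A: `[H]/N=[C:1](\[NH:9][CH:3]=C)[N:5](C)N`. The vinyl group now stands on N9, and neither N9 nor N5 has a formal charge. The N9-C3 bond forms, and the N5-C3 bond breaks. C1 stays attached to both nitrogens throughout.

B: Then the reacting atoms are C1, N9, C3 and N5, a ring of four atoms at the transition state. What makes a set of reactions comparable with this one?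

A: Here is the definition, and then the count.

What makes these reactions one class: N9-C3 forms, N5-C3 breaks, and N9-C1 and N5-C1 change their bond order; one reactant molecule; the RGD1 data set, computed anew at B3LYP-D3(BJ)/def2-SVP. Nothing else is shared by rule. The numbers of the class are counted over 38 of the reactions of this class from the RGD1 data set that we have computed anew, each with a path of our own that joins its two ends.

B: Before you quote a barrier, say what kind of energy you mean.

A: The convention first: unless something else is named, an energy here is an electronic energy at ωB97M-V/def2-TZVP on geometries from B3LYP-D3(BJ)/def2-SVP in the gas phase, and a barrier is counted from the minimum at the reactant end of the path. The anchor is then a median barrier of the class of 57.8 kcal/mol in electronic energy above the minimum at the reactant end of the path.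

B: How wide is the spread toward the top?

A: The upper end is marked by a 90th-percentile barrier of the class of 72.7 kcal/mol. For the energy change from end to end, the count gives a median reaction energy of the class of 20.4 kcal/mol in electronic energy.

B: The median includes our own case. What does the card say when this case is taken out?

A: For this vinyl shift, the class card's estimate of 58.4 kcal/mol for the barrier in electronic energy above the minimum at the reactant end of the path at ωB97M-V/def2-TZVP//B3LYP-D3(BJ)/def2-SVP in the gas phase, made without this reaction, came out 29.7 kcal/mol too high.

B: And what is the record of that procedure over the counted reactions?

A: Tested on its own set, the card has a mean absolute error of 16.0 kcal/mol for the card's own estimate of the barrier in electronic energy (the median of the other members), each member left out in turn.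

B: Now the case itself. How high is the climb from the charge-separated reactant?

A: The path through the four-atom ring has a barrier of 28.7 kcal/mol in electronic energy above the minimum at the reactant end of the path at ωB97M-V/def2-TZVP//B3LYP-D3(BJ)/def2-SVP in the gas phase.

B: And where does the product end lie?

A: The calculation finds a reaction energy of -30.1 kcal/mol in electronic energy between the minima at the two ends of the path at ωB97M-V/def2-TZVP//B3LYP-D3(BJ)/def2-SVP in the gas phase. As for the place of the saddle point on the path, the transition state is early.

B: Then the lengths. What range does the breaking bond cover among the counted transition states?

A: It runs between a 10th-percentile N5-C3 length of 1.58 Å at the transition states of the class and a 90th-percentile N5-C3 length of 2.02 Å. For the forming bond there is a 10th-percentile N9-C3 length of 1.57 Å.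

B: What did the card estimate for our two bonds?

A: On the forming side, the class card's estimate of 1.72 Å for N9-C3 at the transition state, made without this reaction, came out 0.07 Å too short. On the breaking side, the class card's estimate of 1.75 Å for N5-C3 at the transition state, made without this reaction, came out 0.07 Å too long.

B: And how do the two lengths stand against one another at this saddle point?

A: In the optimised structure, N5-C3 at the transition state, 1.68 Å, is shorter than N9-C3, 1.79 Å.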